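Exam question: which numbers can stand as "the barrier" of the step `C[N:1]=[N+:3]=[N-:8].CC/[CH:2]=[CH:4]/C>>CC[C@H:2]1[N:8]=[N:3][N:1](C)[C@@H:4]1C`?

Two bonds form, N1-C4 and N8-C2. C4-C2 drops to a single bond, and N1-N3 drops to a single bond. The atoms C2, C4, N1, N3 and N8 end up in a ring of five atoms, with a methyl group on N1, an ethyl group on C2 and a methyl group on C4.

The step drawn here, read from left to right, is a 1,3-dipolar cycloaddition of an azide to an alkene.

A single saddle point separates the two ends of this path, yet its height can be quoted in several ways. Which kind of energy is meant? From which starting point is the count made?

The answer needs a reference setting. The setting, unless another is named: electronic energy, ωB97M-V/def2-TZVP//B3LYP-D3(BJ)/def2-SVP, the gas phase, with a barrier measured from the separated molecules. For this setting, the calculation finds a 20.7 kcal/mol barrier at ωB97M-V/def2-TZVP//B3LYP-D3(BJ)/def2-SVP in the gas phase, in electronic energy, above the separated molecules.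

Now the kinds of energy, one after the other. With the vibrational ground state included, the step has a 21.9 kcal/mol barrier at ωB97M-V/def2-TZVP//B3LYP-D3(BJ)/def2-SVP in the gas phase, in electronic energy with zero-point energy, above the separated molecules. The next kind gives a 21.2 kcal/mol barrier at ωB97M-V/def2-TZVP//B3LYP-D3(BJ)/def2-SVP in the gas phase, in enthalpy, above the separated molecules.

The free energy of activation is the difference in Gibbs free energy between the saddle point and its starting point, the quantity that fixes the rate constant in transition-state theory. The harmonic treatment yields a 34.2 kcal/mol barrier at ωB97M-V/def2-TZVP//B3LYP-D3(BJ)/def2-SVP in the gas phase, in free energy (harmonic, 1 atm), above the separated molecules. Treating the low modes after Grimme yields a 34.6 kcal/mol barrier at ωB97M-V/def2-TZVP//B3LYP-D3(BJ)/def2-SVP in the gas phase, in free energy (low modes after Grimme, 1 atm), above the separated molecules.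

The standard state then changes from a pressure to a concentration. With the Grimme treatment, the step now shows a 32.8 kcal/mol barrier at ωB97M-V/def2-TZVP//B3LYP-D3(BJ)/def2-SVP in the gas phase, in free energy (low modes after Grimme, 1 M), above the separated molecules. The harmonic treatment in that standard state shows a 32.3 kcal/mol barrier at ωB97M-V/def2-TZVP//B3LYP-D3(BJ)/def2-SVP in the gas phase, in free energy (harmonic, 1 M), above the separated molecules.

From where is the barrier counted? Up to here the zero has been the two separated molecules. The two partners can also meet in a complex, and that minimum at the reactant end of the path is a starting point of its own. Counted from there, the calculation arrives at a 23.9 kcal/mol barrier at ωB97M-V/def2-TZVP//B3LYP-D3(BJ)/def2-SVP in the gas phase, in electronic energy, above the complex of the two partners. The free-energy counterpart from that complex is a 26.9 kcal/mol barrier at ωB97M-V/def2-TZVP//B3LYP-D3(BJ)/def2-SVP in the gas phase, in free energy (low modes after Grimme, 1 M), above the complex of the two partners.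

Where does the step lead? The path ends with a -29.2 kcal/mol reaction energy at ωB97M-V/def2-TZVP//B3LYP-D3(BJ)/def2-SVP in the gas phase, in electronic energy, between the minima at the two ends of the path. The step also has a -25.0 kcal/mol reaction energy at B3LYP-D3(BJ)/def2-SVP in the gas phase, in electronic energy, between the minima at the two ends of the path.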